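Notes on this one, straight from the drawing, `COC(OC)/[CH:7]=[CH:6]\[CH:5]=[CH:9]/[CH:4]=[C:8]=O>>COC(OC)[C@@H:7]1[CH:6]=[CH:5][CH:9]=[CH:4][C:8]1=O`: C7 carries one hydrogen and a dimethoxymethyl group, whose carbon bears two methoxy groups and its own hydrogen. C8 carries no hydrogen; it is the central carbon of the ketene, double-bonded to C4 and to its oxygen. The step drawn here, read from left to right, is a six-electron ring closure of a dienylketene to a cyclohexa-2,4-dienone. The reactant is an open chain of six carbons, running C7, C6, C5, C9, C4, C8, with double bonds at C6-C7, C9-C5 and C8-C4, and single bonds at C5-C6 and C4-C9. The two chain ends join: C8-C7 forms, and a six-membered ring closes. Each of C6-C7, C9-C5 and C8-C4 drops to a single bond; each of C5-C6 and C4-C9 rises to a double bond. In the product, C7 is a ring stereocentre bearing its hydrogen and the dimethoxymethyl group, and C8 is a ring ketone carbon. Barriers from the reactant at its lowest located minimum, in electronic energy, in the gas phase, on geometries optimised at B3LYP-D3(BJ)/def2-SVP. This step's barrier reads 15.1 kcal/mol at B3LYP-D3(BJ)/def2-SVP and 18.3 kcal/mol at ωB97M-V/def2-TZVP, a move by +3.2 kcal/mol. Its class, 115 steps computed alike, has a median of +2.8 kcal/mol for that change, with eight of ten from +2.0 kcal/mol to +3.5 kcal/mol: this step lies inside that span. For a next step computed alike expect the barrier at ωB97M-V/def2-TZVP within 0.8 kcal/mol of its barrier at B3LYP-D3(BJ)/def2-SVP plus the class's median: eight of ten or more of the counted steps lay inside. Taken as it is, this step's barrier at B3LYP-D3(BJ)/def2-SVP misses the one at ωB97M-V/def2-TZVP by 3.2 kcal/mol; adding the median gives 17.9 kcal/mol and leaves 0.4 kcal/mol: within the allowance. This step belongs to the 115 steps counted.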